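`COC(=O)[N-:2][N+:9](C)=[CH2:3].N#CC[C:8]#[CH:5]`

Both reactions use the same alkyne, `C#CCC#N`, and the same reacting chain of three atoms: a methylene end C3 double-bonded to N9, which carries a methyl group and a formal positive charge, and N2, which carries a formal negative charge and a carbonyl group. For the methoxy member the step as drawn is `COC(=O)[N-:2][N+:9](C)=[CH2:3].N#CC[C:8]#[CH:5]>>COC(=O)[N:2]1[N:9](C)[CH2:3][C:8](CC#N)=[CH:5]1`. The new bonds are C3-C8 and N2-C5 in both reactions. C3-N9 drops to a single bond, and C8-C5 is drawn triple in the alkyne and double in the product. The product `COC(=O)N1C=C(CC#N)CN1C` holds a five-membered ring.

The one change lies on the carbonyl carbon attached to N2: that carbon bears a methoxy group in `[CH2:3]=[N+:9](C)[N-:2]C(=O)OC` and an ethyl group in `[CH2:3]=[N+:9](C)[N-:2]C(=O)CC`. N2 is a reacting atom and the carbonyl carbon is none, and the varied group stands one atom beyond N2. What does this one group do to the barrier, and how high is the barrier in each member? For the energies, the level is ωB97M-V/def2-TZVP//B3LYP-D3(BJ)/def2-SVP in the gas phase, the energies are given in electronic energy and a barrier is counted from the separated molecules, unless something else is named. From the methoxy member to the ethyl member the barrier in electronic energy above the separated molecules at ωB97M-V/def2-TZVP//B3LYP-D3(BJ)/def2-SVP in the gas phase goes up by 7.0 kcal/mol, from 4.8 kcal/mol to 11.8 kcal/mol.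

Charges are IAO charges and bond orders are Wiberg bond orders in the IAO basis, at B3LYP-D3(BJ)/def2-SVP. N2 is the reacting atom next to the carbonyl carbon. The bond to ask about now is N2-C5, and then C3-C8. How far has each come at each transition state? C3-C8 and N2-C5 are about equally far along at the transition state of the methoxy member, and C3-C8 and N2-C5 are about equally far along at the transition state of the ethyl member. Where on the path do the two saddle points lie? The transition state is early in both members. And the charges on C3, N2, C8 and C5? The two members are about the same in the share of its change in bond order that C3-C8 has made, the share of its change in bond order that N2-C5 has made, the charge on C3, the charge on N2, the charge on C8 and the charge on C5, all at the transition state. For the finished ring, the reaction energy in electronic energy between the separate, relaxed molecules of the two sides at ωB97M-V/def2-TZVP//B3LYP-D3(BJ)/def2-SVP in the gas phase for the methoxy member, -69.9 kcal/mol, is lower than that for the ethyl member, -66.6 kcal/mol. For the barriers at the geometry's own level, the barrier in electronic energy above the separated molecules at B3LYP-D3(BJ)/def2-SVP in the gas phase for the ethyl member, 6.8 kcal/mol, is higher than that for the methoxy member, -0.4 kcal/mol.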